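Fluorine sits directly on a reacting carbon of one molecule, and the other molecule has a methoxy group on one reacting carbon and an aldehyde group on its neighbour. The fluorine-bearing molecule is a four-carbon diene, `F[C:5]([CH:9]=[CH2:1])=[CH2:2]`. C1 and C2 are its two unsubstituted methylene ends. C5 is the inner carbon that carries the fluorine, joined to C2, and C9 is the inner carbon that carries a hydrogen, joined to C1. The other molecule is an alkene, `CO/[CH:8]=[CH:6]/C=O`. Each of its two double-bond carbons has one hydrogen and one group: C8 carries the methoxy group through oxygen, and C6 carries the aldehyde group through the aldehyde carbon. The two groups are drawn on opposite sides of the double bond.

The two molecules join end to end. The new bond C1-C8 forms between a methylene end and the methoxy-bearing carbon, and the new bond C2-C6 forms between the other methylene end and the aldehyde-bearing carbon. In the same step C9-C5 rises to a double bond, C1-C9 drops to a single bond, C5-C2 drops to a single bond, and C8-C6 drops to a single bond. At the transition state the reacting atoms form a ring of six atoms, on the endo path with the diene s-cis.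

The product, `CO[C@@H:8]1[CH2:1][CH:9]=[C:5](F)[CH2:2][C@H:6]1C=O`, is a cyclohexene, a ring of six carbons. Going round it, the order is C8, C1, C9, C5, C2, C6. The fluorine stays on C5, now a carbon of the ring double bond, with C9 as its partner there. The methoxy group stays on C8 and the aldehyde group on C6, so these two groups stand on neighbouring saturated ring carbons, both drawn as stereocentres. C1 is a ring methylene between C8 and C9, and C2 is a ring methylene between C5 and C6.

For this reaction's class there is a card, counted over 49 reactions that we computed ourselves; as drawn, each is a Diels-Alder reaction, and each has a path that joins its two ends; all of them are computed here along the path that puts the dienophile's carbonyl, cyano or nitro group endo (under the diene, towards its two inner carbons) and places the carbon that bears it 1,3 to the diene's substituted carbon on the new ring, and pair a 2-substituted open-chain diene with an (E)-1,2-disubstituted alkene. At ωB97M-V/def2-TZVP//B3LYP-D3(BJ)/def2-SVP in the gas phase, all energies are electronic; a barrier counts from the separated molecules. From 15.5 kcal/mol to 25.4 kcal/mol run the middle eight tenths of the card's barriers; the median of all is 19.3 kcal/mol. With each member left out in turn, the median of the others misses its barrier by 3.1 kcal/mol on the mean and comes within two kcal/mol for 37% of them. Made without this reaction, the estimate is 19.3 kcal/mol. The calculation gives a barrier of 24.9 kcal/mol. Against the card's middle eight tenths this barrier lies inside the span. The estimate is 5.6 kcal/mol too low; this miss is larger than the card's mean error, 3.1 kcal/mol. At the saddle point, for C1-C8 eight of ten of the card's reactions have 2.07 Å to 2.22 Å, the card estimates 2.15 Å, and the calculation gives 2.09 Å; for C2-C6 eight of ten of the card's reactions have 2.24 Å to 2.47 Å, the card estimates 2.32 Å, and the calculation gives 2.35 Å. Judged by how far the bond changes have come, the transition state is early.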